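Student: Looking at `CC[S@+:6]([CH2:2][CH3:3])[CH-:7]c1c(F)c(F)c(F)c(F)c1F>>[CH2:3]=[CH2:2].CC[S:6][CH2:7]c1c(F)c(F)c(F)c(F)c1F`, which bonds have to be made and broken, and what is each molecule on the two sides?

Tutor: Start with the list of bonds: H3-C7 forms, while H3-C3 and C2-S6 break. As drawn, from left to right, this step is an alpha',beta elimination of a free sulfonium ylide over five centres, the ylide carbon taking the beta hydrogen, giving an alkene and a sulfide.

Take the left side now. The reactant is a single molecule with two formal charges, a positive one on the sulfur S6 and a negative one on the carbon C7, and these two atoms are bonded to each other. S6 carries three carbon substituents: C7 and two ethyl groups. One of those ethyl groups is the reacting one: its methylene carbon C2 is bonded to S6, and its methyl carbon C3 has H3 among its three hydrogens. C7 carries one hydrogen and a pentafluorophenyl group, a six-membered carbon ring with a fluorine on each of the five positions beside the one bonded to C7.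

The right side has two separate molecules. The small one is ethene, made of C2 and C3 with two hydrogens on each, and C3-C2 rises to a double bond. The large one is a neutral sulfide. Its S6 has two carbon neighbours, the remaining ethyl group and C7, and bears no formal charge. C7, now holding the former H3 as its second hydrogen, is a methylene link between S6 and the fluorinated ring.

All energies are electronic energies in the gas phase; a reaction energy is the difference between the separate, relaxed molecules of the two sides; only the level of the energy changes: the geometries are those of B3LYP-D3(BJ)/def2-SVP. This step's reaction energy is -23.3 kcal/mol at B3LYP/def2-SVP and -18.5 kcal/mol at B3LYP-D3(BJ)/def2-SVP: the reaction energy shifts by +4.8 kcal/mol. For this class (50 counted steps), the shift has a median of +7.3 kcal/mol, eight of ten from +5.0 kcal/mol to +9.6 kcal/mol; this step, one of those counted, lies under that span. For a further step in this class, its reaction energy at B3LYP/def2-SVP plus 7.3 kcal/mol stands for the one at B3LYP-D3(BJ)/def2-SVP, give or take 2.3 kcal/mol, as far as that span reaches from the median; the margin is on the shift between the two levels alone, not on how accurate either level is. Applied to this step, the rule turns -23.3 kcal/mol into -16.0 kcal/mol (plus 7.3 kcal/mol), against -18.5 kcal/mol at B3LYP-D3(BJ)/def2-SVP; the difference, 2.5 kcal/mol, is outside the margin.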